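`[CH2:4]=[CH:3][CH:5]=[CH2:6].CC(=O)OC[CH:9]=[O:1]`

The one position that changes in this series is the group on C9, the carbonyl carbon of the aldehyde, and four groups get tried there: acetoxymethyl, 3-cyanophenyl, 2-chlorophenyl and difluoromethyl. Writing the acetoxymethyl case out in full, with labels on the reacting atoms: `[CH2:4]=[CH:3][CH:5]=[CH2:6].CC(=O)OC[CH:9]=[O:1]>>CC(=O)OC[C@@H:9]1[CH2:4][CH:3]=[CH:5][CH2:6][O:1]1`. The other three aldehydes are `N#Cc1cccc(C=O)c1`, `O=Cc1ccccc1Cl` and `O=CC(F)F`, each meeting the same diene, `C=CC=C`.

What all four share, straight off the drawing: the diene's two end carbons, C4 and C6, attach to the two atoms of the carbonyl. C4-C9 forms and C6-O1 forms. Going round the new ring from the oxygen gives O1, C9, C4, C3, C5, C6 and back to O1, which is six ring atoms, one oxygen and five carbons. The reacting atoms already make up a ring of six at the transition state. Elsewhere in the ring, C3-C5 rises to a double bond, C4-C3 and C5-C6 each drop to a single bond, and C9-O1 drops to a single bond. Every atom keeps its old neighbours. The acetoxymethyl product as drawn is `CC(=O)OC[C@@H]1CC=CCO1`, and the difluoromethyl one is `FC(F)[C@@H]1CC=CCO1`.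

Now what differs. The varied group is attached directly to C9, one of the reacting atoms, and its own atoms stay outside the new ring. In every product it stands on the ring carbon next to O1, with C4 as the other ring neighbour of that carbon. The diene carries no group in any member.

Two pairs come off the drawing, sorted by the atom bonded to C9. In 3-cyanophenyl and 2-chlorophenyl that atom is a carbon of a benzene ring. In acetoxymethyl and difluoromethyl it is a saturated carbon outside any ring, with two hydrogens in acetoxymethyl and one in difluoromethyl. Inside the benzene pair, the chlorine stands on the ring carbon right next to the one bonded to C9, whereas in 3-cyanophenyl one ring carbon lies between the point of attachment and the carbon with the cyano group. Inside the saturated pair, acetoxymethyl puts one oxygen, the ester oxygen, on that carbon, and difluoromethyl puts two fluorines on it.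

Open questions for these notes. How high is the climb for each member, and do the two pairs stay apart? Does the reaction energy change from member to member as well? What do the two forming bonds look like at the transition state, and does either one get ahead of the other in any member?

Energies first. The level is ωB97M-V/def2-TZVP//B3LYP-D3(BJ)/def2-SVP in the gas phase, the energies are given in electronic energy and a barrier is counted from the separated molecules, unless something else is named. Setting the four aldehydes side by side, in rising order of the barrier in electronic energy above the separated molecules at ωB97M-V/def2-TZVP//B3LYP-D3(BJ)/def2-SVP in the gas phase: the difluoromethyl member, 19.5 kcal/mol; the 2-chlorophenyl member, 23.3 kcal/mol, and the acetoxymethyl member, 23.5 kcal/mol, and the 3-cyanophenyl member, 24.3 kcal/mol, about the same. The series covers a range of 4.8 kcal/mol between the lowest and the highest value of the barrier in electronic energy above the separated molecules at ωB97M-V/def2-TZVP//B3LYP-D3(BJ)/def2-SVP in the gas phase in the series. Beside it I note a range of 5.4 kcal/mol between the lowest and the highest value of the barrier in electronic energy above the separated molecules at B3LYP-D3(BJ)/def2-SVP in the gas phase in the series.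

Next quantity: the whole way from the separate molecules to the closed ring. What does ring closure give each member? In rising order of the reaction energy in electronic energy between the separate, relaxed molecules of the two sides at ωB97M-V/def2-TZVP//B3LYP-D3(BJ)/def2-SVP in the gas phase: the difluoromethyl member, -33.9 kcal/mol; the acetoxymethyl member, -27.8 kcal/mol; the 2-chlorophenyl member, -26.5 kcal/mol, and the 3-cyanophenyl member, -25.6 kcal/mol, about the same.

Now the saddle point itself. Each member has two forming bonds to look at, one between two carbons and one between carbon and oxygen. How long is the carbon-carbon contact? In rising order of the length of C4-C9 at the transition state: the difluoromethyl member, 2.03 Å, and the acetoxymethyl member, 2.04 Å, about the same; the 2-chlorophenyl member, 2.09 Å, and the 3-cyanophenyl member, 2.09 Å, about the same. And the contact from the diene's other end to the oxygen? In rising order of the length of C6-O1 at the transition state: the 2-chlorophenyl member, 1.96 Å, and the 3-cyanophenyl member, 1.97 Å, about the same; the acetoxymethyl member, 2.06 Å; the difluoromethyl member, 2.10 Å.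

Two different kinds of bond need a common scale, and the scale I want is each bond's progress toward its value in the product. By bond order is meant the Wiberg bond order in the IAO basis, at B3LYP-D3(BJ)/def2-SVP. For the saturated pair, C4-C9 has covered 46% of the way to its product bond order at the transition state of the difluoromethyl member, and C4-C9 has covered 47% of the way to its product bond order at the transition state of the acetoxymethyl member. In the two members with a benzene ring on C9, C4-C9 has covered 45% of the way to its product bond order at the transition state of the 2-chlorophenyl member, and C4-C9 has covered 44% of the way to its product bond order at the transition state of the 3-cyanophenyl member. The oxygen end comes next. In rising order of the share of its change in bond order that C6-O1 has made at the transition state: the difluoromethyl member, 32%, and the acetoxymethyl member, 35%, about the same; the 3-cyanophenyl member, 41%, and the 2-chlorophenyl member, 42%, about the same. Setting the two bonds against each other inside a single member, at the transition state of the 2-chlorophenyl member, C4-C9 and C6-O1 are about equally far along, and at the transition state of the 3-cyanophenyl member, C4-C9 and C6-O1 are about equally far along.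

Where does each saddle point stand along the whole path? The transition state of the difluoromethyl member is early, and the transition state of the acetoxymethyl member is central. As for the two with a benzene ring, the transition state of the 2-chlorophenyl member is central, and the transition state of the 3-cyanophenyl member is central.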